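Look at what sits on and next to the reacting atoms in `COc1cccc([C:1](=[O:5])[CH:2]=[C:7]=[O:6])c1.C[C:3]#[CH:4]>>COc1cccc(-[c:1]2[o:5][cH:4][c:3](C)[c:7](=[O:6])[cH:2]2)c1`. The step drawn here, read from left to right, is a [4+2] cycloaddition of an alpha-oxoketene with an alkyne to a 4H-pyran-4-one. What does the left-hand molecule carry? In `COc1cccc([C:1](=[O:5])[CH:2]=[C:7]=[O:6])c1` you find a chain of three carbons, C1, C2 and C7, with an oxygen at each end. C1 is a ketone carbon: it holds O5 by a double bond, and its remaining bond goes to a phenyl ring with a methoxy group meta to C1. C2, the middle carbon, bears one hydrogen. C7 is the ketene carbon, double-bonded to C2 and to O6, and it bears nothing else. And the partner? `[CH:4]#[C:3]C` is propyne: C3 carries the methyl group, C4 is the terminal carbon with its one hydrogen, and a triple bond joins them. Which atoms meet? O5-C4 forms, a new bond from the ketone oxygen to the terminal alkyne carbon. C7-C3 forms as well, a new bond from the ketene carbon to the alkyne carbon with the methyl group. What happens to the bonds around them? O5-C1 drops to a single bond. C2-C7 drops to a single bond. C1-C2 rises to a double bond. C4-C3, a triple bond in propyne, becomes a double bond. What has been built? The product holds a new six-membered ring with one oxygen in it. The aryl group stays on C1, C2 and C4 each keep a hydrogen, C3 keeps its methyl group, and C7 keeps O6 as a ring carbonyl. Gas phase, electronic energies, barriers from the separated molecules; the geometries come from B3LYP-D3(BJ)/def2-SVP. This step's barrier is 23.3 kcal/mol at B3LYP/def2-SVP and 17.5 kcal/mol at B3LYP-D3(BJ)/def2-SVP: it moves by -5.8 kcal/mol. In its class, 127 steps computed alike, the same change comes to -6.0 kcal/mol in the median and to between -6.9 kcal/mol and -5.2 kcal/mol in eight of ten: this step lies inside that span. For a next step of this class computed alike: add the class's median to the barrier at B3LYP/def2-SVP and allow for 0.9 kcal/mol: in eight of ten or more of these steps the sum lay that near the barrier at B3LYP-D3(BJ)/def2-SVP. For this step the sum is 17.3 kcal/mol and the barrier at B3LYP-D3(BJ)/def2-SVP 17.5 kcal/mol: 0.2 kcal/mol apart, within the allowance; taken as it is, the barrier at B3LYP/def2-SVP misses that at B3LYP-D3(BJ)/def2-SVP by 5.8 kcal/mol; this step is itself among the 127 steps counted. With the geometries unchanged, a better level, ωB97M-V/def2-TZVP, gives this step a barrier of 25.8 kcal/mol.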